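Student: Which bonds change in this step, between which atoms, and what do two kinds of calculation give for its barrier?

Tutor: Take the groups at the reacting atoms straight from the drawing, `N[C:6](C[C:4](O)(O)[C:3](=O)O)=[O:1]>>N[C@@:6]1([O:1][C:3](=O)O)C[C:4]1(O)O`. C6 is the carbonyl carbon of a primary amide: it bears the amino group, is double-bonded to O1 and is joined to a methylene carbon. C4, on the other side of that methylene, bears two hydroxyl groups and is joined to C3, the carbon of a carboxylic acid group with a carbonyl oxygen and a hydroxyl group of its own.

The steps of one class all share one pattern of changing bonds between the same elements; in this step a carbon-carbon bond forms, a carbon-oxygen bond forms, a carbon-carbon bond breaks and a carbon-oxygen double bond becomes a single bond; the members are steps that start from one molecule, taken from two public data sets and computed anew. For the class it counts which bonds change and which of them share an atom, nothing else in the molecule; no member has more than 10 non-hydrogen atoms.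

The carbon chain of the reactant runs from C6 through the methylene carbon and C4 to C3. C4-C3 breaks. C4-C6 forms between the two carbons that flank the methylene, so a ring of three carbons closes. C3-O1 forms, and C6-O1 drops to a single bond. At the saddle point the reacting atoms C4, C6, O1 and C3 form a ring of four atoms. The product `N[C@@:6]1([O:1][C:3](=O)O)C[C:4]1(O)O` is a cyclopropane. In it C6, drawn with a defined configuration, bears the amino group, O1 and two ring bonds, and C4 bears two hydroxyl groups and two ring bonds. C3 now bears three oxygens: O1, a carbonyl oxygen and a hydroxyl oxygen.

Geometries from B3LYP-D3(BJ)/def2-SVP; on them electronic energies in the gas phase, barriers from the minimum at the reactant end of the path. From M06-2X/def2-TZVP to ωB97M-V/def2-TZVP this step's barrier goes from 79.3 kcal/mol to 82.1 kcal/mol: by +2.8 kcal/mol. The class's own record, 119 steps computed alike: a median move of +0.6 kcal/mol, eight of ten from -1.3 kcal/mol to +2.0 kcal/mol: this step lies over the upper end of that span. Here the allowance outweighs the class's median move, +0.6 kcal/mol; for a next step of this class computed alike, add the class's median to its barrier at M06-2X/def2-TZVP and allow 1.9 kcal/mol either way for the barrier at ωB97M-V/def2-TZVP: the sum lay that near in eight of ten or more of the steps counted. Left as it stands, this step's 79.3 kcal/mol at M06-2X/def2-TZVP lies 2.8 kcal/mol from its barrier at ωB97M-V/def2-TZVP; adding the median gives 79.9 kcal/mol and leaves 2.2 kcal/mol: outside the allowance. This step belongs to the 119 steps counted.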